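What can be trusted from the drawing alone? Start there. The difluoromethyl member is drawn as `[CH2:5]=[NH+:3][CH2-:4].C[C:6](C(F)F)=[CH2:2]>>C[C@:6]1(C(F)F)[CH2:4][NH:3][CH2:5][CH2:2]1`, and the propyl member as `[CH2:5]=[NH+:3][CH2-:4].CCC[C:6](C)=[CH2:2]>>CCC[C@:6]1(C)[CH2:4][NH:3][CH2:5][CH2:2]1`. In each, the dipole offers two carbon ends, C4 and C5, with N3 between them, and the alkene offers C2 and C6. Two bonds form, C5-C2 and C4-C6, and a ring of five atoms closes. In the same step C2-C6 drops to a single bond, and C5-N3 drops to a single bond. C2 is a bare methylene end. C6 carries a methyl group and the group that varies: difluoromethyl in one member, propyl in the other. The varied group therefore stands directly on an atom that gains a bond, and next to C2, the other alkene carbon.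

That much is certain, and it settles no energy. What has to be known? How high is each barrier? Does the swap on C6 touch the bond at that carbon alone, or C5-C2 as well? Where does the step end?

A barrier means nothing until its terms are stated: here the level is ωB97M-V/def2-TZVP//B3LYP-D3(BJ)/def2-SVP in the gas phase, energies are told in electronic energy and a barrier is measured from the separated molecules, save where something else is named. For the barrier itself, going from the difluoromethyl member to the propyl member raises the barrier in electronic energy above the separated molecules at ωB97M-V/def2-TZVP//B3LYP-D3(BJ)/def2-SVP in the gas phase by 3.7 kcal/mol, from -0.6 kcal/mol to 3.1 kcal/mol.

That figure covers the whole step and names no bond. The saddle points have to be examined next. The calculation has an endo transition state for the difluoromethyl member and an endo one for the propyl member, with methyl as the reference group. Progress along a bond needs a yardstick too: the bond orders are of Wiberg's kind, in the IAO basis, at B3LYP-D3(BJ)/def2-SVP.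

The bond to ask about now is C4-C6, which ends on the carbon carrying the varied group. At that carbon, the share of its change in bond order that C4-C6 has made at the transition state of the propyl member, 25%, is larger than that at the transition state of the difluoromethyl member, 18%. And what of C5-C2, on the bare methylene end? The two members are about the same in the share of its change in bond order that C5-C2 has made and the synchronicity, all at the transition state.

A sceptic still wants each member checked by itself: does either new bond stand further along than its partner? C5-C2 and C4-C6 are about equally far along at the transition state of the difluoromethyl member. For the second member, C5-C2 and C4-C6 are about equally far along at the transition state of the propyl member. What share of the change is complete across both new bonds? The two forming bonds have made 20% of their change in bond order on average at the transition state of the difluoromethyl member, and the two forming bonds have made 25% of their change in bond order on average at the transition state of the propyl member. Where on the path does that put the saddle point? The transition state is early in both members.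

The end of the step is a separate question, and it needs its own number. Comparing the two sides of each reaction, the reaction energy in electronic energy between the separate, relaxed molecules of the two sides at ωB97M-V/def2-TZVP//B3LYP-D3(BJ)/def2-SVP in the gas phase for the propyl member, -70.5 kcal/mol, is higher than that for the difluoromethyl member, -74.3 kcal/mol.

One check remains. How far does the gap between the members hang on the level? The barrier in electronic energy above the separated molecules at B3LYP-D3(BJ)/def2-SVP in the gas phase for the propyl member, 0.8 kcal/mol, is higher than that for the difluoromethyl member, -3.3 kcal/mol.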